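Student: Which bonds change when these two molecules react, and where does the path lead?

Tutor: Two bonds have to be made in `C[N-:2][N+:7]#[C:8]c1cc(F)cc(F)c1.[CH2:9]=[O:4]>>C[N:2]1[N:7]=[C:8](c2cc(F)cc(F)c2)[O:4][CH2:9]1`: C8-O4 and N2-C9. No bond breaks as drawn, yet two bonds lose order in the drawing: O4-C9 drops to a single bond, and C8-N7 is drawn triple on the left and double on the right.

Take the left side slowly. In `C[N-:2][N+:7]#[C:8]c1cc(F)cc(F)c1`, N2 carries a methyl group and a formal negative charge, and its neighbour N7 carries a formal positive charge. N7 is joined to C8, and C8 carries a ring of six carbons with two fluorine atoms on it. The chain N2, N7, C8 has three atoms, and its two ends are the atoms that take up new bonds. The other molecule, `[CH2:9]=[O:4]`, brings the carbon C9 and the oxygen O4. O4 goes to C8, and C9 goes to N2.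

Now the right side. The drawn product `C[N:2]1[CH2:9][O:4][C:8](c2cc(F)cc(F)c2)=[N:7]1` carries no formal charges and holds a five-membered ring. Walking round that ring, you meet N2, N7, C8, O4 and C9, and then N2 again. The methyl group stays on N2, and the ring with its fluorines stays on C8.

The step drawn here, read from left to right, is a 1,3-dipolar cycloaddition of a nitrile imine to a carbonyl group.

Two conventions come next, for the numbers along the path. What follows is electronic energy at B3LYP-D3(BJ)/def2-SVP in the gas phase, with each barrier counted from the complex of the two partners, wherever nothing else is named. The bond orders are of Wiberg's kind, in the IAO basis and the charges are IAO charges.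

Look at the pairs C8 with O4 and N2 with C9. 1% of the way along the stretch of the path in which the bonds change, the electronic energy at B3LYP-D3(BJ)/def2-SVP in the gas phase lies 1.5 kcal/mol above the complex of the two partners; C8-O4 measures 2.64 Å (bond order 0.04), N2-C9 measures 2.47 Å (0.12).

Where does the transition state lie? 41% of the stretch of the path in which the bonds change lies before the transition state.

How high does it stand? The climb comes out as a 5.0 kcal/mol barrier in electronic energy above the complex of the two partners at B3LYP-D3(BJ)/def2-SVP in the gas phase. Beside it stands a 5.2 kcal/mol barrier in electronic energy above the complex of the two partners at ωB97M-V/def2-TZVP//B3LYP-D3(BJ)/def2-SVP in the gas phase.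

Is that transition state early or late? At the transition state the two forming bonds stand, on average, at 24% of their change in bond order; under 40% counts as early and over 60% as late, so it is early; the per cent of the stretch measures something else, the place on the way. Along the path the bonds change in one stage.

Now look once more at C8-O4 and N2-C9. 51% of the way along the stretch of the path in which the bonds change, the electronic energy at B3LYP-D3(BJ)/def2-SVP in the gas phase lies 4.1 kcal/mol above the complex of the two partners; C8-O4 measures 2.10 Å (bond order 0.29), N2-C9 measures 2.01 Å (0.45). At 51% of that stretch the path is not yet at its end: the energy there lies 55.5 kcal/mol above the minimum at the product end of the path. The calculation gives a reaction energy that comes to -51.4 kcal/mol in electronic energy between the minima at the two ends of the path at B3LYP-D3(BJ)/def2-SVP in the gas phase.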